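I look at what sits on the reacting atoms in `NC(=O)[c:2]1nc[cH:7][n:9][n:3]1.Fc1ccccc1C[C:5]#[CH:8]>>NC(=O)[c:2]1nc[cH:7][c:5](Cc2ccccc2F)[cH:8]1.[N:9]#[N:3]`. Partner A is `NC(=O)[c:2]1nc[cH:7][n:9][n:3]1`, which bears C2, N3, C7 and N9, and partner B is `[CH:8]#[C:5]Cc1ccccc1F`, which bears C5 and C8. Partner A is a six-membered ring with three nitrogens. C2 carries the carboxamide group and is bonded to N3. C7 carries a hydrogen and is bonded to N9. N3 and N9 are neighbours. In partner B, C8 is the alkyne end with its hydrogen. C5 carries the methylene group, and that group bears the fluorinated benzene ring.

Now I fix the bond changes. C2-C8 forms. C7-C5 forms. C2-N3 breaks. N9-C7 breaks. C5 and C8 stay bonded to each other, and so do N3 and N9. The ring nitrogen beside C2 and the ring carbon beside C7 stay in the ring through the whole step. That frees N3 and N9 as `N#N` and leaves the new ring of `NC(=O)c1cc(Cc2ccccc2F)ccn1`. The step drawn here, read from left to right, is a Diels-Alder reaction of a triazine or pyridazine with an alkyne in which dinitrogen leaves in the same kinetic step. From the saddle point the path followed at this level leads down to the aromatic ring and dinitrogen and passes the bicyclic adduct's geometry without stopping at a minimum.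

I take my questions in turn. Which partner gives electrons? I go to the frontier orbitals. The gap from the HOMO of partner B to the LUMO of partner A at B3LYP-D3(BJ)/def2-SVP, 4.2 eV, is smaller than the gap from the HOMO of partner A to the LUMO of partner B at B3LYP-D3(BJ)/def2-SVP, 6.2 eV.

What does the saddle point look like? I find a single imaginary frequency of 497i cm-1 there. The optimised structure has lengths of 2.12 Å for C2-C8 and 2.20 Å for C7-C5 and 1.39 Å for C2-N3 and 1.38 Å for N9-C7 at the transition state. The two ring bonds that must break start out with a C2-N3 distance of 1.33 Å at the reactant end of the path and an N9-C7 distance of 1.33 Å.

How far has each bond come? I need the bond orders now. The charges are IAO charges and the bond orders are of Wiberg's kind, in the IAO basis, at B3LYP-D3(BJ)/def2-SVP. C2-C8 has made 26% of its change in bond order at the transition state, and C7-C5 has made 23% of its change in bond order. Along the path C2-C8 and C7-C5 change together. On the ring side, C2-N3 has made 17% of its change in bond order at the transition state, and N9-C7 has made 15% of its change in bond order. Along the path C2-N3 lags behind C2-C8, and along the path C7-C5 changes before N9-C7.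

What moves in the imaginary mode? Of the stretching of the four forming and breaking bonds in the imaginary mode, C2-C8 makes up 50%, and of the stretching of the four forming and breaking bonds in the imaginary mode, C7-C5 makes up 47%.

Where does this point lie between the two ends? On average the four forming and breaking bonds stand at 21% of their change in bond order at the transition state, and the transition state is early. I also note the shape of the whole route. The path runs in two stages through a single transition state, with no minimum between them.

That settles the bonds, and I move on to the energy. How high is the climb? Here the level is ωB97M-V/def2-TZVP//B3LYP-D3(BJ)/def2-SVP in the gas phase, energies are told in free energy (harmonic, 1 M) and a barrier is measured from the complex of the two partners, save where something else is named. The calculation gives a barrier that comes to 28.5 kcal/mol in free energy (harmonic, 1 M) above the complex of the two partners at ωB97M-V/def2-TZVP//B3LYP-D3(BJ)/def2-SVP in the gas phase.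

Where does the step end? It closes with a -104.6 kcal/mol reaction energy in free energy (harmonic, 1 M) between the minima at the two ends of the path at ωB97M-V/def2-TZVP//B3LYP-D3(BJ)/def2-SVP in the gas phase.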